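Take the reaction as drawn and read the groups at its reacting atoms: `COc1cccc(/[N:5]=[CH:9]/[CH:7]=[CH:2]\[O:1][C:3](C)=O)c1>>COc1cccc([N:5](/[CH:9]=[CH:7]\[CH:2]=[O:1])[C:3](C)=O)c1`. The step drawn here, read from left to right, is a 1,5-shift of an acyl group from oxygen to nitrogen. What sits on N5, then? You see a benzene ring that carries a methoxy group meta to the nitrogen, and a double bond to C9; N5 bears no hydrogen. C9 has one hydrogen and joins N5 to C7. C7 and C2 each have one hydrogen and share a double bond, across which C9 and O1 stand cis as drawn. And what is on C2? O1, and O1 bears the acetyl group, whose carbon is C3, with a methyl group and a carbonyl oxygen on it. So the reactant is an imine at one end of a chain and an enol acetate at the other: five atoms in a row, N5, C9, C7, C2 and O1, with C3 attached at O1.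

Which bonds change? Look at C3. O1-C3 breaks and N5-C3 forms, and this is the one pair of bonds drawn as broken and made. The rest of the chain rewrites its double bonds. N5-C9 drops to a single bond, and C9-C7 rises to a double bond. C7-C2 drops to a single bond, and C2-O1 rises to a double bond. The methyl group and carbonyl oxygen on C3 are drawn the same on both sides, and so are the benzene ring and its methoxy group.

What is new in the product? N5 now has three single bonds, to the benzene ring, to C9 and to the acetyl carbon C3, which makes it an amide nitrogen. C2, with its hydrogen, and O1 form an aldehyde group, and N5 and C2 stand cis across the new C9-C7 double bond.

Counted from the reactant at its lowest located minimum; in this class one molecule passes through the saddle point; all at B3LYP-D3(BJ)/def2-SVP, geometries and harmonic frequencies too, as an ideal gas at 298.15 K and 1 atm. The Gibbs free energy of activation is the electronic barrier plus the changes in zero-point energy and thermal enthalpy, plus the entropy term, which is minus the temperature times the change in entropy. In electronic energy 12.0 kcal/mol, in free energy 14.4 kcal/mol: this reaction's correction comes to +2.4 kcal/mol. One molecule keeps its translation and nearly all its rotation: the entropy term alone comes to +3.4 kcal/mol. 96 reactions of the class are counted: their median correction is +2.0 kcal/mol, and four of five run from +1.2 kcal/mol to +2.5 kcal/mol; here it lies inside that range. Adding 2.0 kcal/mol to the electronic barrier of each of these reactions gave the one in free energy to within 0.8 kcal/mol in at least four cases in five: the margin to keep. 12.0 kcal/mol plus 2.0 kcal/mol makes 14.0 kcal/mol; computed: 14.4 kcal/mol; the gap, 0.4 kcal/mol, lies inside the margin.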